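`C[NH:1][CH:9](C)[CH:7](O)[O:6]N`

Begin with what is drawn, and trust nothing beyond it. C9 carries a methyl group and the nitrogen N1, which bears a second methyl group and a hydrogen. Its neighbour C7 carries a hydroxyl group and the oxygen O6, and O6 in turn bears an amino group. The reaction as drawn is `C[NH:1][CH:9](C)[CH:7](O)[O:6]N>>C[NH:1][CH:7](O)[CH:9](C)[O:6]N`. C7-N1 and C9-O6 form, while C7-O6 and C9-N1 break. The C7-C9 bond stands on neither list, and the reacting atoms form a ring of four atoms at the transition state. N1 and O6 have traded carbons, and the drawing says nothing about how.

From these structures the forecaster reasoned that an exchange across two saturated carbons would be costly. It expected the lone pairs of the hydroxyl group and the amine to temper that cost. The forecaster expected the hydroxyl group on C7 to help as C7-O6 stretched. N1 should reach over to C7 while still attached to C9. The forecaster pictured this as a first stage. A second stage should then carry O6 over to C9 and let C9-N1 give way. The forecaster concluded that C7-N1 would form ahead of C9-O6. The transition state should sit midway between reactant and product, since the forecaster pictured nitrogen and oxygen each partly transferred there.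

Those are claims, and the atoms can test them. Energies are given in electronic energy at B3LYP-D3(BJ)/def2-SVP in the gas phase, unless something else is named, and a barrier is counted from the minimum at the reactant end of the path. Throughout, by bond order is meant the Wiberg bond order in the IAO basis, by charge the IAO charge.

How far is N1 from C7, and O6 from C9? 1% into the stretch of the path in which the bonds change, the electronic energy at B3LYP-D3(BJ)/def2-SVP in the gas phase stands at 20.6 kcal/mol above the minimum at the reactant end of the path; C7-N1 is 2.30 Å long (bond order 0.04), C9-O6 is 2.41 Å long (0.01), C7-O6 is 1.66 Å long (0.78), C9-N1 is 1.46 Å long (0.99).

Where does the transition state lie? The transition state comes at 52% of the stretch of the path in which the bonds change. For its position by the bonds, the blind forecast that the transition state would be central holds: the four forming and breaking bonds have made 50% of their change in bond order at the transition state, on average: by that measure (under 40% early, over 60% late) it is central; where it lies on the way, in per cent of the stretch, is another measure.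

Further on, does N1 still hold C9 as it binds C7, and does O6 still hold C7? 51% into the stretch of the path in which the bonds change, the electronic energy at B3LYP-D3(BJ)/def2-SVP in the gas phase stands at 88.3 kcal/mol above the minimum at the reactant end of the path; C7-N1 is 1.84 Å long (bond order 0.49), C9-O6 is 2.14 Å long (0.22), C7-O6 is 2.21 Å long (0.19), C9-N1 is 1.78 Å long (0.58). The point at 51% of that stretch is not the path's end: its energy stands 87.6 kcal/mol above the minimum at the product end of the path. The calculation gives a reaction energy in electronic energy between the minima at the two ends of the path at B3LYP-D3(BJ)/def2-SVP in the gas phase that comes to 0.7 kcal/mol.

Do the bonds change together or one after the other? Along the path C7-N1 lags behind C7-O6, and along the path C7-O6 changes before C9-O6. As to the course of the bonds, the blind forecast that the path would run in two stages does not hold: along the path the bonds change in one stage. The forecast that C7-N1 would change before C9-O6 along the path has the numbers leaning in its favour: they put C7-N1 ahead, though not by enough on every measure for a firm call.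

How high is the climb, then? The calculation returns a 92.5 kcal/mol barrier in electronic energy above the minimum at the reactant end of the path at ωB97M-V/def2-TZVP//B3LYP-D3(BJ)/def2-SVP in the gas phase. The path's own energies yield an 88.3 kcal/mol barrier in electronic energy above the minimum at the reactant end of the path at B3LYP-D3(BJ)/def2-SVP in the gas phase. The blind forecast of 48.0 kcal/mol for the barrier in electronic energy above the minimum at the reactant end of the path at B3LYP-D3(BJ)/def2-SVP in the gas phase lies 40.3 kcal/mol under the calculated value.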